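How high is the climb to this ring, and do its two new bonds arrive together or one after the other? Start from the drawing on the board: `Clc1ccccc1[N:1]=[N+:5]=[N-:9].CO/[CH:4]=[CH:3]/C>>CO[C@H:4]1[N:9]=[N:5][N:1](c2ccccc2Cl)[C@@H:3]1C`. The step drawn here, read from left to right, is a 1,3-dipolar cycloaddition of an azide to an alkene. Partner A is `[N-:9]=[N+:5]=[N:1]c1ccccc1Cl`, which bears N1, N5 and N9, and partner B is `C/[CH:3]=[CH:4]/OC`, which bears C3 and C4.

Read the structures with me. In partner A the three nitrogens stand in a chain: N1 carries the chlorinated benzene ring, N5 stands in the middle with the formal plus charge, and N9 at the end of the chain has the formal minus charge. In partner B, C3 carries a methyl group and C4 a methoxy group. What has to happen? Two bonds form, N1-C3 and N9-C4, and a ring of five atoms closes. C3-C4 drops to a single bond, and so does N1-N5. Each carbon keeps its group, so in the product N1 is joined to the methyl-bearing carbon and N9 to the methoxy-bearing carbon.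

That leaves you with three questions. Do the two new bonds grow at one pace? Which partner gives electrons to the other? What does it cost to bend each partner into shape?

Go to the saddle point. What does it look like? The optimised structure has N1-C3 at 2.14 Å and N9-C4 at 2.15 Å at the transition state, and it carries a single imaginary frequency of 388i cm-1. The charges are IAO charges and the bond orders are of Wiberg's kind, in the IAO basis, at B3LYP-D3(BJ)/def2-SVP. How far has each new bond come? N1-C3 stands at 34% of its change in bond order at the transition state, and N9-C4 stands at 37% of its change in bond order. Do they move one at a time? Along the path N9-C4 and N1-C3 change together, and the path runs in one stage. And the old bonds? The calculation finds a bond order of 1.45 for C3-C4 at the transition state and a bond order of 1.35 for N1-N5. Where between reactant and product are you standing? The two forming bonds have made 35% of their change in bond order on average, and the saddle point is early.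

Which way does the charge run? Partner B has given up 0.15 e of charge at the transition state, and partner A has taken up 0.15 e of charge at the transition state.

Now to the energies. The level is ωB97M-V/def2-TZVP//B3LYP-D3(BJ)/def2-SVP in the gas phase, the energies are given in electronic energy and a barrier is counted from the complex of the two partners, unless something else is named. Which pair of frontier orbitals lies closer? The gap from the HOMO of partner A to the LUMO of partner B at B3LYP-D3(BJ)/def2-SVP, 7.3 eV, is larger than the gap from the HOMO of partner B to the LUMO of partner A at B3LYP-D3(BJ)/def2-SVP, 4.6 eV. What does the bending cost? The electronic distortion energy of partner A at B3LYP-D3(BJ)/def2-SVP in the gas phase, 23.5 kcal/mol, is larger than that of partner B, 10.9 kcal/mol. Once bent, the two partners meet with an electronic interaction energy of -19.7 kcal/mol between the two distorted partners at the transition state at B3LYP-D3(BJ)/def2-SVP in the gas phase.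

How high, then, is the climb? The calculation gives a barrier of 26.4 kcal/mol in electronic energy above the complex of the two partners at ωB97M-V/def2-TZVP//B3LYP-D3(BJ)/def2-SVP in the gas phase. And where does the step end? The closed ring stands at the close of the path, with a reaction energy that comes to -24.8 kcal/mol in electronic energy between the minima at the two ends of the path at ωB97M-V/def2-TZVP//B3LYP-D3(BJ)/def2-SVP in the gas phase.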